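`CO/[CH:4]=[CH:9]/[CH:5]=[CH2:2].COC(=O)[CH:1]=[CH2:6]>>COC(=O)[C@@H:1]1[C@H:4](OC)[CH:9]=[CH:5][CH2:2][CH2:6]1`

`CC/[CH:4]=[CH:9]/[CH:5]=[CH2:2].COC(=O)[CH:1]=[CH2:6]>>CC[C@H:4]1[CH:9]=[CH:5][CH2:2][CH2:6][C@H:1]1C(=O)OC`

Taken from left to right as drawn, the one reaction is a Diels-Alder reaction and so is the other.

Both reactions share one partner on the left-hand side: an ester with a double bond C6-C1 and the ester group on C1. Beside it stands a diene, a chain of four carbons with double bonds C9-C4 and C2-C5 and a methylene end at C2. In the methoxy member C4 carries a methoxy group, and in the ethyl member C4 carries an ethyl group. That is the one group changed. Each right-hand side is a single molecule with a ring of six carbons: C1, C4, C9, C5, C2 and C6. In both reactions C2-C6 and C4-C1 are the new bonds, and they close the ring. The double bonds C2-C5, C9-C4 and C6-C1 are gone, each dropping to a single bond, and C5-C9 rises to a double bond. On the left-hand side the changed group stands directly on C4, an end of the diene and an atom whose bonds change. On the right-hand side it stands on that same atom, now a ring carbon holding the new bond C4-C1. There it lies next to C1, which bears the ester group, and next to C9 of the ring double bond.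

A reaction energy is, for both members, the difference between the separate, relaxed molecules of the two sides, left-hand side subtracted from right-hand side; the reaction energies compared come from the single level B3LYP-D3(BJ)/def2-SVP, for the gas phase; neither kind of energy has structures of its own: structures and harmonic frequencies are those of B3LYP-D3(BJ)/def2-SVP; reaction energies are ranked with their signs, the more negative being the lower, and not ranked at 1.0 kcal/mol or less apart; free energy is meant at 298.15 K, with each molecule as an ideal gas at 1 atm; two molecules end as one in both reactions: translation and rotation are given up for vibration, a loss of entropy that the free energy counts and the electronic energy does not.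

For the reaction energy in electronic energy the calculation returns -40.2 kcal/mol for the methoxy member and -43.4 kcal/mol for the ethyl member, so that the ethyl member lies 3.2 kcal/mol lower.

In free energy, -22.1 kcal/mol is computed as the reaction energy of the methoxy member, -24.2 kcal/mol as that of the ethyl member: the ethyl member is lower in reaction energy by 2.1 kcal/mol.

Run the ethyl member's reaction forwards and the methoxy member's backwards, on paper: the energy of that exchange is the ethyl member's reaction energy less the methoxy member's.

On going from electronic energy to free energy the reaction energy of the methoxy member shifts by +18.1 kcal/mol, the one of the ethyl member by +19.2 kcal/mol: the difference goes from -3.2 kcal/mol to -2.1 kcal/mol, a change of 1.1 kcal/mol.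

For this class the count runs over 3,577 pairs, which draw on 3,821 reactions: a reaction energy shifts by 18.9 kcal/mol in the median, a difference by 0.4 kcal/mol (sizes only); eight in ten differences change by 0.8 kcal/mol at most; a lower member is named in electronic energy in 2,301 pairs; in free energy that member stays lower in 2,071, gives way in none, and the call is too close in 230; that count includes this pair.

Looking ahead to the next pair of this class, no correction is applied: the difference in electronic energy is taken over in free energy, and eight times out of ten that misses by 0.8 kcal/mol or less; the ranking is kept in 2,071 of 2,301 ranked pairs; the 0.4 kcal/mol of a difference compares with 18.9 kcal/mol for a reaction energy on its own: at least double; agreement between the two settings is counted; the accuracy of the harmonic treatment is a separate matter.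

The rule, applied to this pair, misses by 1.1 kcal/mol, outside the 0.8 kcal/mol allowed; and the ethyl member keeps the lower reaction energy from electronic energy to free energy.

How often such an estimate holds was counted on some computed cases of the class; for further cases it may hold less often.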